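How do I think through this step, `C=C/C=C/[c:2]1o[cH:7][cH:9][cH:3]1.C/[CH:6]=[CH:5]\C=O>>C=C/C=C/[C@@:2]12O[C@@H:7]([CH:9]=[CH:3]1)[C@@H:5](C=O)[C@H:6]2C`, from the structures alone?

Begin with what is drawn, and put the groups in their places. Partner A is `C=C/C=C/[c:2]1[cH:3][cH:9][cH:7]o1`, which bears C2, C3, C7 and C9, and partner B is `C/[CH:6]=[CH:5]\C=O`, which bears C5 and C6. In partner A, C2 and C7 are the two ring carbons bonded to the oxygen of the five-membered ring. C2 carries the chain with its two double bonds, and C7 carries a hydrogen. C3 stands next to C2, C9 stands next to C7, and these two carbons each carry a hydrogen. In partner B, C6 carries a methyl group, C5 carries the formyl group, and a double bond joins the two.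

As drawn, from left to right, this step is a Diels-Alder reaction.

Now compare the two sides of the arrow. Two bonds form, C2-C6 and C7-C5, so the product holds a new six-membered ring made of C2, C3, C9, C7, C5 and C6, with the oxygen bridging C2 and C7. C6-C5 drops to a single bond, C2-C3 drops to a single bond, C9-C7 drops to a single bond, and C3-C9 rises to a double bond.

That leaves some open questions. How long are the new bonds at the saddle point, and how far has each come? The optimised structure has lengths of 1.97 Å for C2-C6 and 2.16 Å for C7-C5 at the transition state. A note on terms: charges are IAO charges and bond orders are Wiberg bond orders in the IAO basis, at B3LYP-D3(BJ)/def2-SVP. The same structure has a C2-C6 bond order of 0.53 at the transition state and a C7-C5 bond order of 0.40. C2-C6 stands at 57% of its change in bond order, and C7-C5 stands at 43% of its change in bond order. Taking the pair as a whole, the calculation arrives at a synchronicity of 0.85 at the transition state.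

Where does this point lie between the two ends? This is a central transition state, and the path has a single stage.

Next come the energies, and unless something else is named, an energy here is an electronic energy at ωB97M-V/def2-TZVP on geometries from B3LYP-D3(BJ)/def2-SVP in the gas phase and a barrier is counted from the separated molecules. Which pairing of frontier orbitals lies closer? Here, the gap from the HOMO of partner B to the LUMO of partner A at B3LYP-D3(BJ)/def2-SVP, 5.4 eV, is larger than the gap from the HOMO of partner A to the LUMO of partner B at B3LYP-D3(BJ)/def2-SVP, 3.7 eV.

How high is the climb? The calculation gives a barrier that comes to 20.2 kcal/mol above the separated molecules, in electronic energy at ωB97M-V/def2-TZVP//B3LYP-D3(BJ)/def2-SVP in the gas phase.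

What does it cost to bend each partner into shape, and what comes back when they interact? The 27.4 kcal/mol of electronic energy to distort partner A, the 17.7 kcal/mol of electronic energy to distort partner B and the electronic interaction energy of -25.1 kcal/mol between them add up to the barrier of 20.0 kcal/mol in electronic energy above the separated molecules at B3LYP-D3(BJ)/def2-SVP in the gas phase.

And where does the step end? The path closes with a -8.1 kcal/mol reaction energy between the separate, relaxed molecules of the two sides, in electronic energy at ωB97M-V/def2-TZVP//B3LYP-D3(BJ)/def2-SVP in the gas phase.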